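`COC(=O)c1ccc([C:2](=O)[O:8]/[CH:3]=[CH:9]\[C:4](C)=[O:1])cc1>>COC(=O)c1ccc([C:2](=O)[O:1]/[C:4](C)=[CH:9]\[CH:3]=[O:8])cc1`

`C[C:4](=[O:1])/[CH:9]=[CH:3]\[O:8][CH:2]=O>>C/[C:4]([O:1][CH:2]=O)=[CH:9]/[CH:3]=[O:8]`

The two reactions drawn here belong to one class: read from left to right, each is a 1,5-shift of an acyl group between the two oxygens of an enol ester of a 1,3-dicarbonyl compound.

What stays the same in both reactions is a chain of five atoms, O8, C3, C9, C4 and O1, with a methyl group on C4. In the reactants of the 4-(methoxycarbonyl)phenyl member and the hydrogen member alike, O8 is the enol oxygen. It is bonded to C3, a carbon with one hydrogen that is joined by a double bond to C9. C9 carries C4, the carbonyl carbon of a methyl ketone, and O1 is the oxygen of that ketone. O8 also bears the acyl carbon C2, which has a carbonyl oxygen of its own. In both reactions O1-C2 forms and O8-C2 breaks, so the acyl group passes from O8 to O1. In the same step O1-C4 drops to a single bond, C4-C9 rises to a double bond, C9-C3 drops to a single bond and C3-O8 rises to a double bond. The one group that is changed sits directly on C2, the atom at which the bonds form and break. In the 4-(methoxycarbonyl)phenyl member it is a benzene ring, attached to C2 through one ring carbon and carrying a methoxycarbonyl group at the opposite ring position. In the hydrogen member it is a single hydrogen atom, and C2 is a formyl carbon. Each product is again an enol ester: O1 links the acyl carbon C2 to C4, which keeps its methyl group, and C3 is now an aldehyde carbon with O8 as its carbonyl oxygen.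

All barriers here are electronic energies from one level, B3LYP-D3(BJ)/def2-SVP; which barrier is the lower is said only for gaps over 1.0 kcal/mol; each structure is the one optimised in the gas phase, with the solvent model added by a single-point calculation; both members' barriers are counted from the reactant at its lowest located minimum.

In the gas phase, the 4-(methoxycarbonyl)phenyl member has a barrier of 18.9 kcal/mol and the hydrogen member one of 14.5 kcal/mol; the gap is 4.4 kcal/mol, and the lower barrier is the hydrogen member's.

In a conductor-like polarizable continuum model of toluene one finds a barrier of 18.7 kcal/mol for the 4-(methoxycarbonyl)phenyl member and of 14.7 kcal/mol for the hydrogen member: the two lie 4.0 kcal/mol apart, and the hydrogen member has the lower barrier.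

The change from the gas phase to the conductor-like model of toluene moves the 4-(methoxycarbonyl)phenyl member's barrier by -0.2 kcal/mol and the hydrogen member's by +0.2 kcal/mol: the gap (the hydrogen member's barrier less the 4-(methoxycarbonyl)phenyl member's) goes from -4.4 kcal/mol to -4.0 kcal/mol and so moves by 0.4 kcal/mol.

Across 311 counted pairs of 235 reactions in this class, a barrier's move has a median size of 0.3 kcal/mol, a gap's move one of 0.2 kcal/mol, and eight of ten gaps move by no more than 0.5 kcal/mol; counted over the 175 pairs whose gap is called in the gas phase: the same order in the conductor-like model of toluene in 158, the other order in none, too close to call in 17; this pair is one of those counted.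

For a further pair of this class, what the gap is in the gas phase serves as the estimate in the conductor-like model of toluene, and eight of ten stay within 0.5 kcal/mol of that; the barriers themselves move somewhat further: 0.3 kcal/mol in the median against 0.2 kcal/mol, less than twice as far; none of these numbers says how accurate the continuum model is.

This pair's own move of the gap, 0.4 kcal/mol, lies within the 0.5 kcal/mol that covers eight cases of ten; the hydrogen member has the lower barrier in the gas phase and in the conductor-like model of toluene alike: the order holds.

How often such an estimate holds was counted on some computed cases of the class; for further cases it may hold less often.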